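`N#CC[N:1]=[N+:4]=[N-:5].C[C:6](C)=[CH2:8]>>C[C:6]1(C)[N:1](CC#N)[N:4]=[N:5][CH2:8]1`

`N#CC[N:1]=[N+:4]=[N-:5].CO[C:6](C)=[CH2:8]>>CO[C@:6]1(C)[N:1](CC#N)[N:4]=[N:5][CH2:8]1`

As drawn, from left to right, either reaction is a 1,3-dipolar cycloaddition of an azide to an alkene.

Both reactions start from the same organic azide: a chain of three nitrogen atoms, N1, N4 and N5, with a formal positive charge on N4, a formal negative charge on N5 and a cyanomethyl group on N1. Both partners are terminal alkenes in which the methylene end C8 is double-bonded to C6, and C6 bears one methyl group in each. In both reactions two bonds form, N1-C6 and N5-C8, and these close the ring. C6-C8 drops to a single bond, and N1-N4 drops to a single bond. The one group that is changed stands on C6: the methyl member has a second methyl group there, the methoxy member a methoxy group, attached through its oxygen. C6 is itself a reacting atom, the carbon that takes the new bond to N1. Each product is a neutral five-membered ring, a triazoline, made up of N1, N4, N5, C8 and C6, with a double bond between N4 and N5 and the cyanomethyl group on N1. In the methyl member's product C6 carries two methyl groups; in the methoxy member's product it carries four different groups, and the drawing gives one configuration at that centre.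

At 1.0 kcal/mol or less a gap counts as too close to call; the zero of both barriers is the separated molecules; every barrier below is an electronic energy at B3LYP-D3(BJ)/def2-SVP; no structure is optimised anew in the solvent model: the geometries are the gas-phase ones.

In the gas phase one finds a barrier of 12.2 kcal/mol for the methyl member and of 10.7 kcal/mol for the methoxy member: the methoxy member has the lower one, by 1.5 kcal/mol.

The methyl member's barrier stands at 13.4 kcal/mol and the methoxy member's at 12.6 kcal/mol in a conductor-like polarizable continuum model of acetonitrile: the two lie 0.8 kcal/mol apart, too close to call.

The barriers move by +1.2 kcal/mol for the methyl member and by +1.9 kcal/mol for the methoxy member between the gas phase and the conductor-like model of acetonitrile: the gap (the methoxy member's barrier less the methyl member's) goes from -1.5 kcal/mol to -0.8 kcal/mol and so moves by 0.7 kcal/mol.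

With 490 pairs of 505 reactions of this class counted, the sizes of the moves have these medians: 1.4 kcal/mol for a barrier, 0.5 kcal/mol for a gap; for eight of ten gaps the move is 1.1 kcal/mol or less; of the 278 pairs whose gap is called in the gas phase, the order is kept in the conductor-like model of acetonitrile by 228, turned round by none and too close to call for 50; this pair is among those counted.

When a further pair of the class is taken up, the gap in the conductor-like model of acetonitrile is estimated as the gap in the gas phase, plus or minus 1.1 kcal/mol in eight cases of ten; the barriers themselves move at least twice as far: 1.4 kcal/mol in the median against 0.5 kcal/mol; these numbers are on the change of medium alone, not on how true the continuum model is.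

This pair's gap moves by 0.7 kcal/mol, within the 1.1 kcal/mol that eight of ten keep; the order of the two is called in the gas phase and too close to call in the conductor-like model of acetonitrile.

How often such an estimate holds was counted on some computed cases of the class; for further cases it may hold less often.

Outside that comparison, on the same geometries, the more reliable ωB97M-V/def2-TZVP gives gas-phase barriers of 18.9 kcal/mol for the methyl member and 18.1 kcal/mol for the methoxy member.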